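Bonds to track in `C[C:7]1(C)[C:4](=O)[O:9][C@@H:5]1c1ccc(Br)cc1>>C[C:7](C)=[C:4]=O.Brc1ccc([CH:5]=[O:9])cc1`: C7-C5 and O9-C4, both breaking. The step drawn here, read from left to right, is a [2+2] cycloreversion of a beta-lactone to a ketene and a carbonyl compound.

Start with the reactant, a four-membered lactone. C7 is bonded to C4 and to C5, and it carries two methyl groups. C4 is the carbonyl carbon, single-bonded to O9. O9 links C4 to C5. C5 carries one hydrogen and a para-bromophenyl group, and it is the one stereocentre as drawn. Breaking C7-C5 and O9-C4 opens the ring at two places and leaves two molecules. One fragment holds C7, C4, the carbonyl oxygen and the two methyl groups: this is dimethylketene. In it, C7-C4 rises to a double bond, and C4 is bonded to C7 and to its oxygen alone, doubly to each. The other fragment holds C5, O9, the hydrogen and the aryl ring: this is para-bromobenzaldehyde. In it, C5-O9 rises to a double bond, C5 is the aldehyde carbon, and the stereocentre is gone. No atom carries a formal charge on either side of the arrow.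

Barriers are told in electronic energy, at B3LYP-D3(BJ)/def2-SVP; a barrier is counted from the reactant at its lowest located minimum; no structure was relaxed in a solvent model: each such model acts on the gas-phase geometries as they are. For this step the calculation gives a barrier of 52.3 kcal/mol in a conductor-like polarizable continuum model of acetonitrile and of 52.7 kcal/mol in the SMD (solvation model based on density) continuum model of acetonitrile, and the shift is +0.4 kcal/mol. Taking the 167 counted steps of the class together, the shifts centre on a median of +0.5 kcal/mol, with eight of ten inside +0.3 kcal/mol to +0.8 kcal/mol; this step belongs to those counted and lies within that span. For a further step that belongs to this class, to get the barrier in the SMD model of acetonitrile, add 0.5 kcal/mol to the one in the conductor-like model of acetonitrile; the margin on that is 0.3 kcal/mol, the farthest that the span runs from its median; the margin tells how well the one model's barrier can stand in for the other's, nothing on either model's accuracy; more than half of the median shift is margin here (0.3 kcal/mol of 0.5 kcal/mol): the direction carries to a further step, the size much less so. This step's barrier by the rule is 52.3 kcal/mol plus 0.5 kcal/mol, which is 52.8 kcal/mol, while the SMD model of acetonitrile gives 52.7 kcal/mol; the two lie 0.1 kcal/mol apart, inside the margin; had nothing been added, 0.4 kcal/mol would lie between the two. On the same geometries the more reliable ωB97M-V/def2-TZVP puts this step's gas-phase barrier 8.8 kcal/mol higher than B3LYP-D3(BJ)/def2-SVP does.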